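The diazo compound `CC(=O)[C:9](C)=[N+:7]=[N-:1]` bears an acetyl group and a methyl group on its carbon end, C9, which is doubly bonded to N7; N7 carries the formal positive charge and the terminal N1 the formal negative one. The alkyne `[CH:2]#[C:3]c1ccco1` has a furyl ring on C3 and a lone hydrogen on the terminal carbon C2. A ring can close by joining the two ends of the diazo unit to the two ends of the triple bond, and this can be done in two ways. The two paths are named by what the furyl-bearing carbon C3 meets. In the substituted carbon at carbon path, drawn as `CC(=O)[C:9](C)=[N+:7]=[N-:1].c1coc([C:3]#[CH:2])c1>>CC(=O)[C@:9]1(C)[N:7]=[N:1][CH:2]=[C:3]1c1ccco1`, C9-C3 forms and N1-C2 forms, giving `CC(=O)[C@:9]1(C)[N:7]=[N:1][CH:2]=[C:3]1c1ccco1`. In the substituted carbon at nitrogen path, C9-C2 forms and N1-C3 forms, giving `CC(=O)[C@:9]1(C)[CH:2]=[C:3](c2ccco2)[N:1]=[N:7]1`. Each product is a ring of five atoms built from C9, N7, N1, C2 and C3, with the acetyl and methyl groups both on C9. On both paths C9-N7 drops to a single bond and the triple bond between C2 and C3 becomes a ring double bond. What differs is the neighbour of C9: C3 with its furyl ring on the one path, C2 with its hydrogen on the other, where the furyl ring stands next to N1.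

From these structures the forecaster reasoned that C9 would become a quaternary centre. It reasoned that the furyl ring would sit directly beside that centre on the substituted carbon at carbon path, and that the two substituted ends would approach each other in the transition state. The forecaster expected that on the other path the small hydrogen on C2 would be what approaches C9. The forecaster thought that the tendency of the diazo carbon to attack the terminal alkyne carbon would push the same way. The forecaster expected that the substituted carbon at nitrogen path would have the lower barrier, and it guessed a moderate gap between the two.

Unless something else is named, an energy here is an electronic energy at ωB97M-V/def2-TZVP on geometries from B3LYP-D3(BJ)/def2-SVP in the gas phase and a barrier is counted from the separated molecules. On the order of the two paths, the blind forecast that the substituted carbon at nitrogen path would have the lower barrier holds: the barrier in electronic energy above the separated molecules at ωB97M-V/def2-TZVP//B3LYP-D3(BJ)/def2-SVP in the gas phase on the substituted carbon at nitrogen path, 14.1 kcal/mol, is lower than that on the substituted carbon at carbon path, 16.7 kcal/mol. The blind forecast of 2.5 kcal/mol for the gap by which the substituted carbon at nitrogen path would lie below the other, both barriers taken in electronic energy above the separated molecules at ωB97M-V/def2-TZVP//B3LYP-D3(BJ)/def2-SVP in the gas phase, came out 0.1 kcal/mol too small, which counts as a hit. Set side by side, the substituted carbon at nitrogen path is favoured over the substituted carbon at carbon path, of the paths computed; the barrier in electronic energy above the separated molecules at ωB97M-V/def2-TZVP//B3LYP-D3(BJ)/def2-SVP in the gas phase of the substituted carbon at nitrogen path lies 2.6 kcal/mol below that of the substituted carbon at carbon path.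

What do the two saddle points look like? In both transition states the acetyl carbonyl group is s-trans to the reacting C9-N7 double bond, with the reacting atoms in a ring of five atoms. Bond orders are Wiberg bond orders in the IAO basis and charges are IAO charges, at B3LYP-D3(BJ)/def2-SVP. The transition state is early in both paths. How far have the new bonds come? On the path that joins C9 to C3, C9-C3 has made 26% of its change in bond order at the transition state of the substituted carbon at carbon path, and N1-C2 has made 30% of its change in bond order. N1-C2 and C9-C3 are about equally far along at the transition state of the substituted carbon at carbon path. Turning to the path that joins C9 to C2, C9-C2 has made 31% of its change in bond order at the transition state of the substituted carbon at nitrogen path, and N1-C3 has made 23% of its change in bond order.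

Charges on the reacting atoms come next. The two paths are about the same in the charge on C9 and the charge on N1, all at the transition state. The alkyne carbons carry -0.08 e on C3 at the transition state of the substituted carbon at carbon path and -0.22 e on C2. On the rival path the alkyne carbons carry -0.23 e on C2 at the transition state of the substituted carbon at nitrogen path and -0.08 e on C3.

The products of the two paths remain. The reaction energy in electronic energy between the separate, relaxed molecules of the two sides at ωB97M-V/def2-TZVP//B3LYP-D3(BJ)/def2-SVP in the gas phase on the substituted carbon at carbon path, -53.9 kcal/mol, is lower than that on the substituted carbon at nitrogen path, -52.5 kcal/mol. The barriers also appear in a second set of values, where the barrier in electronic energy above the separated molecules at B3LYP-D3(BJ)/def2-SVP in the gas phase on the substituted carbon at carbon path, 12.6 kcal/mol, is higher than that on the substituted carbon at nitrogen path, 10.9 kcal/mol.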